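What sits on the reacting atoms? Trust nothing but the drawing, `F[C:1](/[CH:4]=[CH:3]/COC[CH:9]=[CH2:2])=[CH2:7]>>F[C:1]1=[CH:4][C@H:3]2COC[C@@H:9]2[CH2:2][CH2:7]1`. The fluorine sits on C1, which is bonded to the methylene end C7 and to C4. C3 carries a methylene group of the chain, and that chain runs through the ether oxygen and a second methylene group to C9. C2 is the methylene end of the alkene at C9. Two bonds must form, C3-C9 and C7-C2. C4-C1 rises to a double bond, while C3-C4, C1-C7 and C9-C2 each drop to a single bond. The product as drawn holds a six-membered ring fused to a five-membered ring that contains the oxygen.

As drawn, from left to right, this step is an intramolecular Diels-Alder reaction.

The forecaster reasoned that neither alkene part carried a strongly activating group. The barrier should be that of an unactivated case, lowered somewhat because the tether would preorganize the two ends. The forecaster expected C3-C9 to change before C7-C2 because the short linker would keep C3 and C9 close. The forecaster thought the fluorine on C1 would add a small bias the same way. Both bonds should still change in a single passage through one saddle, with no intermediate. The forecaster reasoned that an exothermic reaction would place that saddle at the midpoint of bond formation.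

All of that still awaits a test. What follows is electronic energy at B3LYP-D3(BJ)/def2-SVP in the gas phase, with each barrier counted from the minimum at the reactant end of the path, wherever nothing else is named. Charges are IAO charges and bond orders are Wiberg bond orders in the IAO basis.

How long are C3-C9 and C7-C2 near the start of the stretch? 3% of the way along the stretch of the path in which the bonds change, the electronic energy at B3LYP-D3(BJ)/def2-SVP in the gas phase lies 9.6 kcal/mol above the minimum at the reactant end of the path; C3-C9 measures 2.60 Å (bond order 0.06), C7-C2 measures 2.82 Å (0.05).

Where does the transition state lie? 47% of the stretch of the path in which the bonds change lies before the transition state. On how far the forming bonds have gone there, the blind forecast that the transition state would be central does not hold: at the transition state the two forming bonds stand, on average, at 36% of their change in bond order; under 40% counts as early and over 60% as late, so it is early; the per cent of the stretch measures something else, the place on the way.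

How high is that saddle? The calculation finds a barrier of 23.9 kcal/mol above the minimum at the reactant end of the path, in electronic energy at ωB97M-V/def2-TZVP//B3LYP-D3(BJ)/def2-SVP in the gas phase. Beside it stands a barrier of 19.2 kcal/mol above the minimum at the reactant end of the path, in electronic energy at B3LYP-D3(BJ)/def2-SVP in the gas phase. The blind forecast of 23.0 kcal/mol for the barrier in electronic energy above the minimum at the reactant end of the path at B3LYP-D3(BJ)/def2-SVP in the gas phase came out 3.8 kcal/mol too high.

Do the two forming bonds change in step, or one after the other? At the transition state, C3-C9 and C7-C2 are about equally far along. C3-C9 has made half of its change by 56% of the stretch of the path in which the bonds change, and C7-C2 has made half of its change by 55% of that stretch. The blind forecast that C3-C9 would change before C7-C2 along the path stays open: the calculation does not settle it. On the shape of the path, the forecast that the path would run in one stage holds: the path runs in one stage.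

What do C3-C9 and C7-C2 measure near the close of the stretch? 98% of the way along the stretch of the path in which the bonds change, the electronic energy at B3LYP-D3(BJ)/def2-SVP in the gas phase lies 21.9 kcal/mol below the minimum at the reactant end of the path; C3-C9 measures 1.63 Å (bond order 0.92), C7-C2 measures 1.73 Å (0.94).

Finished by then? At 98% of that stretch the path is not yet at its end: the energy there lies 16.8 kcal/mol above the minimum at the product end of the path. The path as a whole carries a reaction energy of -38.7 kcal/mol between the minima at the two ends of the path, in electronic energy at B3LYP-D3(BJ)/def2-SVP in the gas phase.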